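`COc1cccc(/[CH:1]=[CH:5]\[CH2:7][N:6]=[N+:9]=[N-:8])c1>>COc1cccc([C@H:1]([CH:5]=[CH2:7])[N:8]=[N+:9]=[N-:6])c1`

`CC(C)(C)/[CH:1]=[CH:5]\[CH2:7][N:6]=[N+:9]=[N-:8]>>CC(C)(C)[C@H:1]([CH:5]=[CH2:7])[N:8]=[N+:9]=[N-:6]`

The two reactions shown share their class: either one, taken from left to right as drawn, is a [3,3]-sigmatropic shift of an allylic azide (Winstein rearrangement).

The single change between the two structures is the group on C1: a 3-methoxyphenyl ring in the 3-methoxyphenyl member, a tert-butyl group in the tert-butyl member. On the left-hand side of each reaction stands an allylic azide: C1 is doubly bonded to C5, C5 is singly bonded to C7, and C7, a methylene carbon, carries the azide chain through N6, with N9 in the centre of that chain and N8 at its terminus. On the right-hand side stands the isomeric azide: C1 carries the chain through N8, N6 is the terminal nitrogen, and C5 and C7 form a vinyl group on C1. In both reactions the N8-C1 bond forms and the N6-C7 bond breaks; C5-C1 drops to a single bond and C7-C5 rises to a double bond. C1 is thus an atom whose bonds change, and the varied group sits directly on it on each side. On the left-hand side that group stands on an alkene carbon two bonds from C7; on the right-hand side it shares C1 with N8 and C5. In the 3-methoxyphenyl member the methoxy group stands meta to the ring carbon bonded to C1.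

Two reaction energies within 1.0 kcal/mol of each other are too close to call; otherwise the more negative one is named as the lower; a reaction energy is, for both members, the difference between the reactant and the product, each at its lowest located minimum, left-hand side subtracted from right-hand side; what is compared throughout is the electronic reaction energy at B3LYP-D3(BJ)/def2-SVP; in the solvent model no structure is relaxed again: reactants and products stand as optimised in the gas phase.

The 3-methoxyphenyl member's reaction energy in the gas phase amounts to 2.4 kcal/mol, the tert-butyl member's to -3.2 kcal/mol; the tert-butyl member's reaction energy is the lower of the two, by 5.6 kcal/mol.

In a conductor-like polarizable continuum model of acetonitrile the 3-methoxyphenyl member shows a reaction energy of 2.2 kcal/mol, the tert-butyl member one of -2.9 kcal/mol, so that the tert-butyl member lies 5.1 kcal/mol lower.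

The difference, the tert-butyl member's reaction energy less the 3-methoxyphenyl member's, is what a formal exchange would cost or give: the tert-butyl member's reaction forwards together with the 3-methoxyphenyl member's backwards.

Between the gas phase and the conductor-like model of acetonitrile the shifts in reaction energy are -0.2 kcal/mol for the 3-methoxyphenyl member, +0.3 kcal/mol for the tert-butyl member; the difference reads -5.6 kcal/mol in the gas phase and -5.1 kcal/mol in the conductor-like model of acetonitrile and so changes by 0.5 kcal/mol.

For 71 pairs from 50 reactions of the class, by size, reaction energies shift by 0.6 kcal/mol in the median and differences change by 0.6 kcal/mol; eight in ten differences change by no more than 1.5 kcal/mol; of 51 pairs with a lower member in the gas phase, that member is still the lower in the conductor-like model of acetonitrile in 49, the other one in none, and the call is too close in 2; this pair is part of that count.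

In the case of one more pair from this class, carry the difference in the gas phase over unchanged; eight times out of ten the difference in the conductor-like model of acetonitrile lies within 1.5 kcal/mol of that; the ranking is kept in 49 of 51 ranked pairs; in this class one reaction energy alone shifts no more than a difference changes: 0.6 kcal/mol against 0.6 kcal/mol in the median; what is measured is the change of medium, not the error of the continuum model.

This pair: a change of 0.5 kcal/mol in the difference, within the 1.5 kcal/mol that covers eight pairs in ten; and the tert-butyl member keeps the lower reaction energy from the gas phase to the conductor-like model of acetonitrile.

How often such an estimate holds was counted on some computed cases of the class; for further cases it may hold less often.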